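Start with the groups: what sits on the reacting atoms? Here is the step as drawn: `CC(C)/[N:6]=[C:8](\C)[N-:1][N+:9]#[C:2]c1ccco1>>CC(C)[n:6]1[c:8](C)[n:1][n:9][c:2]1-c1ccco1`. An isopropyl group sits on N6, a methyl group on C8 and a furyl ring on C2. N1 carries the formal negative charge and N9 the formal positive one. C2 and N6 stand at the two ends of the chain, so a ring closes when they meet. Count its atoms in the product: N6, C8, N1, N9 and C2, five in all. What has to change? C2-N6 forms, C8-N6 drops to a single bond, C2-N9 drops from a triple to a double bond, and N1-C8 rises to a double bond. The step drawn here, read from left to right, is a ring closure of an N-imidoyl nitrile imine to a 4H-1,2,4-triazole.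

You have one saddle point for this step, optimised along with the minima on both sides at B3LYP-D3(BJ)/def2-SVP in the gas phase. Every other level you will meet is a single point on those geometries. Three questions stay open. How high is the barrier at each level? What reaction energy does each level give? And how far does each barrier stand from the value at the geometry's own level?

Unless something else is named, an energy here is an electronic energy at B3LYP-D3(BJ)/def2-SVP in the gas phase and a barrier is counted from the minimum at the reactant end of the path. Begin where the geometry was found: the ring closure has to pass a barrier that comes to 3.3 kcal/mol in electronic energy above the minimum at the reactant end of the path at B3LYP-D3(BJ)/def2-SVP in the gas phase. Now keep the geometries and take the other levels one name at a time. The next level gives the step a barrier that comes to 3.9 kcal/mol in electronic energy above the minimum at the reactant end of the path at B3LYP/6-31G(d)//B3LYP-D3(BJ)/def2-SVP in the gas phase. Change the basis set and you read a barrier that comes to 5.0 kcal/mol in electronic energy above the minimum at the reactant end of the path at B3LYP/def2-SVP//B3LYP-D3(BJ)/def2-SVP in the gas phase. The third name on your list brings a barrier that comes to 2.1 kcal/mol in electronic energy above the minimum at the reactant end of the path at B3LYP-D3(BJ)/6-31G(d)//B3LYP-D3(BJ)/def2-SVP in the gas phase. The step closes the series with a barrier that comes to 3.1 kcal/mol in electronic energy above the minimum at the reactant end of the path at B3LYP-D3(BJ)/def2-TZVP//B3LYP-D3(BJ)/def2-SVP in the gas phase.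

Now turn to the two ends of the path: what separates the minima? At the geometry's own level, the ring closure has a reaction energy of -56.7 kcal/mol in electronic energy between the minima at the two ends of the path at B3LYP-D3(BJ)/def2-SVP in the gas phase. Taken in the same order, the next two levels give a reaction energy of -54.1 kcal/mol in electronic energy between the minima at the two ends of the path at B3LYP/6-31G(d)//B3LYP-D3(BJ)/def2-SVP in the gas phase and a reaction energy of -52.6 kcal/mol in electronic energy between the minima at the two ends of the path at B3LYP/def2-SVP//B3LYP-D3(BJ)/def2-SVP in the gas phase. The remaining two give a reaction energy of -58.3 kcal/mol in electronic energy between the minima at the two ends of the path at B3LYP-D3(BJ)/6-31G(d)//B3LYP-D3(BJ)/def2-SVP in the gas phase and a reaction energy of -53.8 kcal/mol in electronic energy between the minima at the two ends of the path at B3LYP-D3(BJ)/def2-TZVP//B3LYP-D3(BJ)/def2-SVP in the gas phase.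

That leaves the last question, and you can go through the barriers in the same order. Set against B3LYP-D3(BJ)/def2-SVP, B3LYP/6-31G(d)//B3LYP-D3(BJ)/def2-SVP moves the barrier, counted from the minimum at the reactant end of the path, by 0.6 kcal/mol: the two values count as about the same; both barriers are in electronic energy in the gas phase. Next in line, set against B3LYP-D3(BJ)/def2-SVP, B3LYP/def2-SVP//B3LYP-D3(BJ)/def2-SVP raises the barrier, counted from the minimum at the reactant end of the path, by 1.7 kcal/mol; both barriers are in electronic energy in the gas phase. Then comes the third name: set against B3LYP-D3(BJ)/def2-SVP, B3LYP-D3(BJ)/6-31G(d)//B3LYP-D3(BJ)/def2-SVP lowers the barrier, counted from the minimum at the reactant end of the path, by 1.2 kcal/mol; both barriers are in electronic energy in the gas phase. And at the end of your list, set against B3LYP-D3(BJ)/def2-SVP, B3LYP-D3(BJ)/def2-TZVP//B3LYP-D3(BJ)/def2-SVP moves the barrier, counted from the minimum at the reactant end of the path, by 0.2 kcal/mol: the two values count as about the same; both barriers are in electronic energy in the gas phase. Outside that comparison, ωB97M-V/def2-TZVP, which benchmarks usually find more accurate, gives this step a reaction energy of -63.6 kcal/mol on the same geometries.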